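`C[C:2](C)=[S+:3][O-:6].COC[C:4](C(=O)OC)=[CH2:1]`

What sits at the reacting atoms, as drawn: two methyl groups on C2 of `C[C:2](C)=[S+:3][O-:6]`; on C4 of `COC[C:4](C(=O)OC)=[CH2:1]` a methyl ester group and a methoxymethyl group; on C1 only two hydrogens, a bare methylene end. The whole step: `C[C:2](C)=[S+:3][O-:6].COC[C:4](C(=O)OC)=[CH2:1]>>COC[C@@:4]1(C(=O)OC)[C:2](C)(C)[S:3][O:6][CH2:1]1`. As drawn, from left to right, this step is a 1,3-dipolar cycloaddition of a sulfine (a thiocarbonyl oxide) to an alkene.

Sorting out the partners for my own notes. In the sulfine, C2 is double-bonded to S3, and S3 carries O6, with a formal plus charge on S3 and a formal minus charge on O6. The alkene's double bond is C4-C1. The ester carbonyl carbon is attached directly to C4, while the methoxymethyl group reaches its oxygen through one methylene.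

Now the bonds. Two bonds form in the same step, C2-C4 and O6-C1. Note the pairing: the carbon end of the sulfine meets the substituted alkene carbon, and the oxygen end meets the methylene end. Neither C2 nor C4 bears a hydrogen. C2-S3 drops to a single bond. C4-C1 drops to a single bond. The line between S3 and O6 is single in both drawings. The transition state in the calculation is exo, with the ester carbonyl group s-trans to the C4-C1 double bond and the reacting atoms forming a ring of five atoms.

New in `COC[C@@:4]1(C(=O)OC)[C:2](C)(C)[S:3][O:6][CH2:1]1` is a saturated five-membered ring with sulfur and oxygen side by side. C4 is now a stereocentre bearing the ester group, the methoxymethyl group, C2 and C1; C2 bears its two methyl groups, S3 and C4; C1 is a methylene between C4 and O6. S3 and O6 carry no formal charge.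

The geometries come from B3LYP-D3(BJ)/def2-SVP; the barriers, electronic energies in the gas phase, count from the separated molecules. 19.5 kcal/mol at M06-2X/def2-TZVP, 19.6 kcal/mol at ωB97M-V/def2-TZVP: this step's barrier moves by +0.1 kcal/mol between the two. Eight of ten of the 423 steps of its class computed alike show a move between -0.3 kcal/mol and +0.8 kcal/mol, with a median of +0.3 kcal/mol: this step lies inside that span. Between M06-2X/def2-TZVP and ωB97M-V/def2-TZVP the class's median move is small, +0.3 kcal/mol: on a next step of this class computed alike it is the allowance that counts: 0.6 kcal/mol around the barrier at M06-2X/def2-TZVP with the median added, as in eight of ten or more of these steps. For this step too the sum came within the allowance: 19.8 kcal/mol, 0.2 kcal/mol from its barrier at ωB97M-V/def2-TZVP.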